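`C[n:8]1[n:6][n:5][c:3](-c2ccc(-c3ccccc3F)o2)[n:9]1`

Let's put the molecule on the board and look at what sits where. The five-membered ring holds four nitrogens and one carbon. The methyl group sits on N8. C3 carries a furan ring, and that furan carries a phenyl ring with a fluorine next to its point of attachment. N9 stands between C3 and N8, while N5 is bonded to C3 and N6 to N8, and N5 and N6 are bonded to each other. Here is the step as drawn: `C[n:8]1[n:6][n:5][c:3](-c2ccc(-c3ccccc3F)o2)[n:9]1>>C[N-:8][N+:9]#[C:3]c1ccc(-c2ccccc2F)o1.[N:6]#[N:5]`.

As drawn, from left to right, this step is a loss of dinitrogen from a 2,5-disubstituted tetrazole to a nitrile imine.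

Reading across the arrow, we see that two bonds break, C3-N5 and N8-N6. N5 and N6 leave as a molecule of their own, and N6-N5 is drawn there as a triple bond. The remaining chain runs from the methyl group through N8 and N9 to C3, with a formal minus charge on N8, a formal plus charge on N9, and C3-N9 drawn as a triple bond. The furan and the phenyl ring are drawn alike on both sides.

So what do we want to know? How high is the saddle point between these two ends? From which zero do we count that height? How does the number move when the level moves on the same geometries? And where does the step end?

We need a convention before any number. Unless something else is named, an energy here is an electronic energy at ωB97M-V/def2-TZVP on geometries from B3LYP-D3(BJ)/def2-SVP in the gas phase, and a barrier is counted from the reactant at its lowest located minimum. On that count, the calculation finds a barrier in electronic energy above the reactant at its lowest located minimum at ωB97M-V/def2-TZVP//B3LYP-D3(BJ)/def2-SVP in the gas phase that comes to 51.4 kcal/mol.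

One molecule stands on the left of the arrow, so there is no complex of two partners to weigh against separated molecules. We write beside the first entry a barrier in electronic energy above the minimum at the reactant end of the path at ωB97M-V/def2-TZVP//B3LYP-D3(BJ)/def2-SVP in the gas phase that comes to 51.4 kcal/mol.

Now the level. We hold the geometries still and change only the method for the energy. On the geometries optimised at B3LYP-D3(BJ)/def2-SVP, the saddle point's and those of the minima on both sides, the barrier in electronic energy above the reactant at its lowest located minimum in the gas phase comes to 43.6 kcal/mol at B3LYP-D3(BJ)/def2-SVP, 40.0 kcal/mol at B3LYP-D3(BJ)/def2-TZVP, 49.8 kcal/mol at PBE0-D3(BJ)/def2-TZVP, 51.1 kcal/mol at ωB97X-D/6-311+G(d,p) and 51.4 kcal/mol at ωB97M-V/def2-TZVP. Each of these can be set against the level that made the geometries, and we take the shifts one by one. Set against B3LYP-D3(BJ)/def2-SVP, B3LYP-D3(BJ)/def2-TZVP//B3LYP-D3(BJ)/def2-SVP lowers the barrier, counted from the reactant at its lowest located minimum, by 3.6 kcal/mol, both in electronic energy in the gas phase. Next, set against B3LYP-D3(BJ)/def2-SVP, PBE0-D3(BJ)/def2-TZVP//B3LYP-D3(BJ)/def2-SVP raises the barrier, counted from the reactant at its lowest located minimum, by 6.2 kcal/mol, both in electronic energy in the gas phase. And then, set against B3LYP-D3(BJ)/def2-SVP, ωB97X-D/6-311+G(d,p)//B3LYP-D3(BJ)/def2-SVP raises the barrier, counted from the reactant at its lowest located minimum, by 7.5 kcal/mol, both in electronic energy in the gas phase.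

One question remains on the board: where does the step lead? The step closes on a reaction energy in electronic energy between the minima at the two ends of the path at B3LYP-D3(BJ)/def2-SVP in the gas phase that comes to 21.6 kcal/mol. The calculation ends on a reaction energy in electronic energy between the minima at the two ends of the path at ωB97M-V/def2-TZVP//B3LYP-D3(BJ)/def2-SVP in the gas phase that comes to 23.9 kcal/mol.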